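The methoxymethyl member: `COC[C@@H]1C[N:7]([Si:5](C)(C)C)[C:2]1=[O:6]>>COC[C@@H]1C[N:7]=[C:2]1[O:6][Si:5](C)(C)C`. The hydrogen member: `C[Si:5](C)(C)[N:7]1CC[C:2]1=[O:6]>>C[Si:5](C)(C)[O:6][C:2]1=[N:7]CC1`. Each of the two reactions drawn here, read from left to right, is a 1,3-shift of a silyl group from nitrogen to oxygen.

Same in both: the reactant is a four-membered lactam, a beta-lactam, with a trimethylsilyl group on the ring nitrogen, and the four-membered ring is still there in the product. Labels, for later: N7 is the ring nitrogen, C2 the carbonyl carbon bonded to it, O6 the carbonyl oxygen, and Si5 the silicon, which keeps its three methyl groups throughout. The Si5-O6 bond forms and the Si5-N7 bond breaks. N7-C2 rises to a double bond and C2-O6 drops to a single bond. Two ring carbons take no part in any of this: a methylene bonded to N7, and the carbon bonded to C2. That second carbon is where the two members differ. In the hydrogen member it is a plain methylene. In the methoxymethyl member, one of its two hydrogens is replaced by the methoxymethyl group, and the carbon is a stereocentre, drawn with the same configuration on both sides of the arrow. The group therefore sits next to C2, on an atom that neither gains nor loses a bond. Both products are cyclic silyl imidates, with the trimethylsilyloxy group on the carbon of the ring double bond.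

One set of geometries, from the gas phase, serves both media; a barrier means, for both members, the height above the reactant at its lowest located minimum; gaps of 1.0 kcal/mol or less are left uncalled; every barrier below is an electronic energy at B3LYP-D3(BJ)/def2-SVP. The methoxymethyl member comes to a barrier of 39.9 kcal/mol in the gas phase, the hydrogen member to one of 38.8 kcal/mol; the hydrogen member's is the lower by 1.1 kcal/mol. For the methoxymethyl member the barrier in a conductor-like polarizable continuum model of toluene is 40.7 kcal/mol, for the hydrogen member it is 39.8 kcal/mol; with 0.9 kcal/mol between the two, the barriers are too close to call. The barriers move by +0.8 kcal/mol for the methoxymethyl member and by +1.0 kcal/mol for the hydrogen member between the gas phase and the conductor-like model of toluene; the gap between the two, counted as the hydrogen member's barrier less the methoxymethyl member's, changes from -1.1 kcal/mol to -0.9 kcal/mol, by 0.2 kcal/mol. Among 244 counted pairs that 171 reactions of the class form, barriers move by 0.4 kcal/mol in the median, gaps by 0.1 kcal/mol, each taken without its sign; in eight of ten pairs the gap moves by 0.3 kcal/mol at most; the order that is called in the gas phase, in 162 pairs, stands in the conductor-like model of toluene in 155, is turned round in none and is too close to call in 7; this pair is one of those counted. If a further pair of this class is in question, the gap in the conductor-like model of toluene is estimated as the gap in the gas phase, plus or minus 0.3 kcal/mol in eight cases of ten; against a gap's 0.1 kcal/mol, a barrier's own median move is 0.4 kcal/mol: twice as much or more; the 0.3 kcal/mol comes from the spread of the gaps' moves and holds nothing of the error of the continuum model. With 0.2 kcal/mol, the move of this pair's gap lies within the 0.3 kcal/mol that eight of ten keep; and the order that is called in the gas phase cannot be called in the conductor-like model of toluene.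

How often such an estimate holds was counted on some computed cases of the class; for further cases it may hold less often.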